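`C=[C:3]([O:5][CH:2]=O)[C:4](=C)C`

The ring of reacting atoms at the saddle point has four atoms, C2, O5, C3 and C4, and the step to keep in mind is `C=[C:3]([O:5][CH:2]=O)[C:4](=C)C>>C=[C:4](C)[CH:2]=O.C=[C:3]=[O:5]`. In this step, as in every member of its class, a carbon-carbon bond forms, a carbon-carbon bond breaks, a carbon-oxygen bond breaks and a carbon-oxygen single bond becomes a double bond; the members are steps that start from one molecule, all from two public data sets and recomputed here. Of a structure only the changing bonds, and which of them have an atom in common, decide on membership; 10 non-hydrogen atoms is the largest member's size. Note the reactant carefully: it is a formate ester of an enol, and its carbon skeleton is a diene. C3 carries a methylene end by a double bond, the ester oxygen O5, and C4. C4 carries a second methylene end by a double bond, a methyl group, and C3. O5 links C3 to the formyl carbon C2, which bears one hydrogen and a carbonyl oxygen. The step splits this one molecule into two. C4-C2 forms, joining the formyl carbon to the carbon with the methyl group. C3-C4 breaks, and that is the bond between the two inner carbons of the diene. C2-O5 breaks, and that is the ester's single bond from the formyl carbon to oxygen. C3-O5 rises to a double bond. C2 now bears C4 in place of O5, which makes `C=C(C)C=O` an aldehyde. C3 now bears its methylene end and O5 alone, which makes `C=C=O` ketene. In this class one molecule passes through the saddle point; level, geometries and harmonic frequencies: B3LYP-D3(BJ)/def2-SVP, gas phase; both barriers count from the minimum at the reactant end of the path. A barrier with zero-point energy is the electronic barrier plus the change in the energy that vibrations retain at absolute zero. This step's barrier is 76.2 kcal/mol in electronic energy and 73.0 kcal/mol with zero-point energy: a correction of -3.2 kcal/mol. The class is counted over 101 steps: their median correction is -3.2 kcal/mol, and four in five of them fall between -4.4 kcal/mol and -2.2 kcal/mol; the step told here lies inside that range. A margin of 1.2 kcal/mol around the electronic barrier less 3.2 kcal/mol took in at least four in five of these steps: keep it for a further step. 76.2 kcal/mol less 3.2 kcal/mol leaves 73.0 kcal/mol; computed: 73.0 kcal/mol; the gap, 0.0 kcal/mol, lies inside the margin.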